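Read off the structures as drawn, `CO[C:4]1=[CH:2][C:1](=O)[C@H:9]1OC(F)(F)F>>CO/[C:4]([CH:2]=[C:1]=O)=[CH:9]\OC(F)(F)F` places a methoxy group on C4 and a trifluoromethoxy group on C9. On the left, the ring consists of four carbon atoms. C4 carries the ring double bond to C2, C2 bears one hydrogen, C1 is the carbonyl carbon, and C9 bears one hydrogen and is bonded to both C1 and C4. On the right, no ring remains: C4 still bears the methoxy group, C9 still bears the trifluoromethoxy group, and the oxygen on C1 stands at the end of the chain. Across the arrow, C1-C9 breaks, C1-C2 rises to a double bond, C4-C9 rises to a double bond, and C2-C4 drops to a single bond.

The step drawn here, read from left to right, is an electrocyclic ring opening of a cyclobutenone to a vinylketene.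

The saddle point of this step and the minima on both sides were optimised at B3LYP-D3(BJ)/def2-SVP, and each other level discussed here is a single point on those geometries. How far does the barrier differ from one level to another? How high does it stand at each of them, and what does the reaction energy come to? For all that comes, barriers are counted from the reactant at its lowest located minimum; unless something else is named they are given in electronic energy, in the gas phase, at B3LYP-D3(BJ)/def2-SVP.

The shifts come ahead of the barriers themselves. Begin with the dispersion term. At B3LYP-D3(BJ)/def2-SVP, in electronic energy, the D3(BJ) dispersion term moves the barrier, counted from the reactant at its lowest located minimum, by 0.3 kcal/mol, which counts as about the same. The next level also carries another basis set. In electronic energy in the gas phase, the change from B3LYP-D3(BJ)/def2-SVP to B3LYP/6-31G(d)//B3LYP-D3(BJ)/def2-SVP moves the barrier, counted from the reactant at its lowest located minimum, by 0.8 kcal/mol, which counts as about the same (this shift includes the effect of dropping the dispersion correction). The last level carries another functional and another basis set. In electronic energy in the gas phase, the change from B3LYP-D3(BJ)/def2-SVP to ωB97X-D/def2-TZVP//B3LYP-D3(BJ)/def2-SVP raises the barrier, counted from the reactant at its lowest located minimum, by 3.6 kcal/mol.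

What, then, are the barriers themselves, taken in the same order? The calculation finds a barrier of 22.1 kcal/mol in electronic energy above the reactant at its lowest located minimum at B3LYP-D3(BJ)/def2-SVP in the gas phase. The same geometries carry a barrier of 22.4 kcal/mol in electronic energy above the reactant at its lowest located minimum at B3LYP/def2-SVP//B3LYP-D3(BJ)/def2-SVP in the gas phase. The step then has a barrier of 22.9 kcal/mol in electronic energy above the reactant at its lowest located minimum at B3LYP/6-31G(d)//B3LYP-D3(BJ)/def2-SVP in the gas phase. Last in the order comes a barrier of 25.7 kcal/mol in electronic energy above the reactant at its lowest located minimum at ωB97X-D/def2-TZVP//B3LYP-D3(BJ)/def2-SVP in the gas phase.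

Now the two ends of the step, again in that order. The computed result opens with a reaction energy in electronic energy between the separate, relaxed molecules of the two sides at B3LYP-D3(BJ)/def2-SVP in the gas phase that comes to 2.6 kcal/mol. The next entry is a reaction energy in electronic energy between the separate, relaxed molecules of the two sides at B3LYP/def2-SVP//B3LYP-D3(BJ)/def2-SVP in the gas phase that comes to 3.1 kcal/mol. Then stands a reaction energy in electronic energy between the separate, relaxed molecules of the two sides at B3LYP/6-31G(d)//B3LYP-D3(BJ)/def2-SVP in the gas phase that comes to 5.2 kcal/mol. The sequence closes with a reaction energy in electronic energy between the separate, relaxed molecules of the two sides at ωB97X-D/def2-TZVP//B3LYP-D3(BJ)/def2-SVP in the gas phase that comes to 6.8 kcal/mol.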